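In `[OH+]=C([CH:9]=[CH2:2])/[CH:4]=[CH:6]/C(F)F>>OC1=[CH:4][C@@H:6](C(F)F)[CH2:2][CH+:9]1`, the bond to be made is C2-C6, and the bonds to be reduced are C2-C9 and C4-C6, each of which drops to a single bond. As drawn, from left to right, this step is a Nazarov cyclisation. The reactant is an open-chain protonated ketone, with the positive formal charge drawn on the oxygen of its carbon-oxygen double bond. The carbonyl carbon carries no label and has three neighbours: the oxygen, C9 and C4. C9 is joined by a double bond to C2, a methylene end with two hydrogens and no further substituent, so one arm of the cation is a vinyl group. C4 is joined by a double bond to C6, and this second arm is drawn trans. C6 bears one hydrogen and the difluoromethyl group. Apart from the chain itself, that group is the sole substituent other than hydrogen on any of the four labelled atoms. C4 and C9 each carry one hydrogen, and both stand directly on the carbonyl carbon. The two fluorine atoms are attached to the carbon of the difluoromethyl group, which is bonded to C6. The new C2-C6 bond links the outer ends of the two arms. The carbonyl carbon, C4, C6, C2 and C9 then make up a five-membered carbocycle in the product, and every connection between atoms in the reactant remains. In that product C2 is a ring methylene, with its two hydrogens. C6 is a saturated ring carbon bearing one hydrogen and the difluoromethyl group, and it is drawn as the one stereocentre of the molecule. The oxygen is now a hydroxy group, and the carbon that holds it is drawn with a double bond to C4. The positive formal charge is drawn on C9, which carries one hydrogen and adjoins the hydroxy-bearing carbon. Both sides of the step carry the same overall charge of plus one. How far a bond has come means the share that it has made of its change in Wiberg bond order between the path's two ends; energies are electronic, at B3LYP-D3(BJ)/def2-SVP, in the gas phase, counted from the minimum at the reactant end of the path. 17.8 kcal/mol is the barrier, -2.7 kcal/mol the reaction energy. At the saddle point C2-C6 measures 2.09 Å (bond order 0.43). The 34 steps of its class, computed alike, have a median of 45% for how far the forming bond has come at the saddle point, and eight of ten lie between 36% and 51%; here it is 42%: this step lies inside that span. Cut in two at their median reaction energy, -2.8 kcal/mol, these steps part so: the half with the lower reaction energies has its saddle points at a median of 38%, the other half at 48%: in this class the bonds have come less far at the saddle points of the steps with the lower reaction energies; this step is of the half with the higher reaction energies. Three classes, computed alike and ordered by their median reaction energies, each with that median and, behind it, the median of how far the bonds have come at its saddle points: 118 steps of the kind a 1,3-dipolar cycloaddition of a nitrile oxide to an alkyne: -76.2 kcal/mol, 18%; 2,117 steps of the kind a Claisen-type [3,3]-sigmatropic rearrangement of an allyl vinyl or allyl aryl ether, sulfide or amine: -16.3 kcal/mol, 44%; this step's own class, 34 steps: -2.8 kcal/mol, 45%.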